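In `C=[C:4]1[O:1][C:9](=O)[C@@:8]1(C)c1ccccn1>>C=[C:4]=[C:8](C)c1ccccn1.O=[C:9]=[O:1]` the bonds that have to be broken are C8-C9 and O1-C4, and the bonds that stay but change their order are C8-C4 and C9-O1.

As drawn, from left to right, this step is a loss of carbon dioxide from a 4-alkylidene beta-lactone to an allene.

The reactant `C=[C:4]1[O:1][C:9](=O)[C@@:8]1(C)c1ccccn1` holds a four-membered ring made of C4, O1, C9 and C8. Within that ring, O1 and C9 form a cyclic ester: C9 carries a carbonyl oxygen outside the ring and is bonded to O1 and to C8. C4 bears a methylene group through an exocyclic double bond, and its two ring neighbours are O1 and C8. C8 is a quaternary centre, drawn with a defined configuration, and its four neighbours are C4, C9, a methyl group and a pyridine ring. The pyridine ring is attached through the carbon next to its ring nitrogen, which places that nitrogen two bonds from C8. No hydrogen sits on C4, C8 or C9.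

Two molecules stand on the product side. The allene `C=[C:4]=[C:8](C)c1ccccn1` is a chain of three carbons in which C4 carries two double bonds, one to the methylene carbon and one to C8. Carbon dioxide, `O=[C:9]=[O:1]`, has C9 between O1 and the former carbonyl oxygen.

The account of the step runs around the ring. C8-C9 breaks, and C9 is detached from the carbon that bears the methyl group and the pyridine ring. O1-C4 breaks, and the ring oxygen is detached from the carbon that bears the methylene group. C8-C4 rises to a double bond. C9-O1 rises to a double bond. No pair of atoms that is unbonded in the reactant becomes bonded in the products. The four ring atoms divide into two pairs: C4 and C8 stay in the allene, and O1 and C9 end up in carbon dioxide. The methyl group and the pyridine ring stay on C8, the methylene group stays on C4, and none of their bonds stands among those that change. In the allene C8 has three neighbours and carries no drawn configuration.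

Energies are electronic, at B3LYP-D3(BJ)/def2-SVP in the gas phase, counted from the minimum at the reactant end of the path; how far a bond has come means the share made of its change in Wiberg bond order between the path's two ends.

45.6 kcal/mol is the barrier, -7.6 kcal/mol the reaction energy.

The saddle point has C8-C9 at 1.85 Å (bond order 0.47) and O1-C4 at 2.07 Å (bond order 0.24).

The 39 steps of its class, computed alike, have a median of 61% for how far the two breaking bonds have come at the saddle point, and eight of ten lie between 60% and 63%; here it is 61% on the mean: this step lies at that median.

These steps split at their median reaction energy, -3.5 kcal/mol: the more downhill half has its saddle points at a median of 62%, the other half at 61%: within a point of each other: in this class the two halves do not part; this step is of the more downhill half.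

Three classes computed alike, in the order of their median reaction energies, each with that median and with the median of how far the bonds have come at its saddle points: 255 steps of the kind a loss of carbon dioxide from a dioxazolone to an isocyanate (the Lossen type): -46.1 kcal/mol, 45%; 166 steps of the kind a transfer of two hydrogens from an amine borane to a carbonyl group: -16.4 kcal/mol, 38%; this step's own class, 39 steps: -3.5 kcal/mol, 61%.

Over the steps of this step's class the bond in C8-C9's place is the further along at the saddle point in 0 of every 100, the one in O1-C4's place in 97; in 3 the two are level or no call can be made; in this step O1-C4 is the further along.

In this step's class the bonds have come within 2 points of the class's median in eight of ten or more of the steps: so much to allow for on a next step of the class.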